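`COC(OC)[S@@:6](=[O:1])[S:4][CH:8]1CCCC1`

Look first at what sits on the two sulfurs. S6 carries the double-bonded oxygen O1 and a carbon bearing two methoxy groups; S4 links S6 to C8, a carbon of a cyclopentane ring, and C8 holds the hydrogen H8. The reaction as drawn is `COC(OC)[S@@:6](=[O:1])[S:4][CH:8]1CCCC1>>COC(OC)[S:6][OH:1].C1CC[C:8](=[S:4])C1`. As drawn, from left to right, this step is a syn elimination of a thiosulfinate over five centres, giving a thiocarbonyl compound and a sulfenic acid. H8 has to move from C8 over to O1, so H8-O1 forms and H8-C8 breaks, and S4-S6 breaks in the same step. C8-S4 rises to a double bond and S6-O1 drops to a single bond. At the saddle point the reacting atoms form a ring of five atoms. That saddle point and the minima on both sides were optimised at B3LYP-D3(BJ)/def2-SVP; each other level named below is a single point on those geometries. How high is the barrier, what does the step cost overall, and how far do these numbers differ from level to level?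

Unless something else is named, an energy here is an electronic energy at B3LYP-D3(BJ)/def2-SVP in the gas phase and a barrier is counted from the reactant at its lowest located minimum. On that footing the step has a barrier that comes to 14.6 kcal/mol in electronic energy above the reactant at its lowest located minimum at B3LYP-D3(BJ)/def2-SVP in the gas phase. Overall the calculation gives an 8.2 kcal/mol reaction energy in electronic energy between the separate, relaxed molecules of the two sides at B3LYP-D3(BJ)/def2-SVP in the gas phase.

Keep the basis set and switch to B3LYP/def2-SVP. The step then shows a barrier that comes to 14.8 kcal/mol in electronic energy above the reactant at its lowest located minimum at B3LYP/def2-SVP//B3LYP-D3(BJ)/def2-SVP in the gas phase. Its balance between the two sides is a -0.1 kcal/mol reaction energy in electronic energy between the separate, relaxed molecules of the two sides at B3LYP/def2-SVP//B3LYP-D3(BJ)/def2-SVP in the gas phase. With B3LYP-D3(BJ)/def2-SVP as the reference, B3LYP/def2-SVP//B3LYP-D3(BJ)/def2-SVP moves the barrier, counted from the reactant at its lowest located minimum, by no more than 0.2 kcal/mol, in electronic energy in the gas phase: the two values count as about the same.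

Next comes B3LYP/6-31G(d), a change of basis set. Here the step has a barrier that comes to 19.3 kcal/mol in electronic energy above the reactant at its lowest located minimum at B3LYP/6-31G(d)//B3LYP-D3(BJ)/def2-SVP in the gas phase. For the step overall the calculation returns a 1.7 kcal/mol reaction energy in electronic energy between the separate, relaxed molecules of the two sides at B3LYP/6-31G(d)//B3LYP-D3(BJ)/def2-SVP in the gas phase. With B3LYP-D3(BJ)/def2-SVP as the reference, B3LYP/6-31G(d)//B3LYP-D3(BJ)/def2-SVP gives a barrier, counted from the reactant at its lowest located minimum, that is 4.7 kcal/mol higher, in electronic energy in the gas phase.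

Now a different functional on the earlier basis set: PBE0-D3(BJ)/def2-SVP. The step shows a barrier that comes to 14.9 kcal/mol in electronic energy above the reactant at its lowest located minimum at PBE0-D3(BJ)/def2-SVP//B3LYP-D3(BJ)/def2-SVP in the gas phase. Its balance between the two sides is a 10.0 kcal/mol reaction energy in electronic energy between the separate, relaxed molecules of the two sides at PBE0-D3(BJ)/def2-SVP//B3LYP-D3(BJ)/def2-SVP in the gas phase. With B3LYP-D3(BJ)/def2-SVP as the reference, PBE0-D3(BJ)/def2-SVP//B3LYP-D3(BJ)/def2-SVP moves the barrier, counted from the reactant at its lowest located minimum, by no more than 0.3 kcal/mol, in electronic energy in the gas phase: the two values count as about the same.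

One more functional remains, with two basis sets. With the first of them the step has a barrier that comes to 18.9 kcal/mol in electronic energy above the reactant at its lowest located minimum at M06-2X/6-311+G(d,p)//B3LYP-D3(BJ)/def2-SVP in the gas phase. Overall the calculation arrives at a 0.6 kcal/mol reaction energy in electronic energy between the separate, relaxed molecules of the two sides at M06-2X/6-311+G(d,p)//B3LYP-D3(BJ)/def2-SVP in the gas phase. With B3LYP-D3(BJ)/def2-SVP as the reference, M06-2X/6-311+G(d,p)//B3LYP-D3(BJ)/def2-SVP gives a barrier, counted from the reactant at its lowest located minimum, that is 4.3 kcal/mol higher, in electronic energy in the gas phase.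

The second basis set comes last. The step here shows a barrier that comes to 24.8 kcal/mol in electronic energy above the reactant at its lowest located minimum at M06-2X/def2-TZVP//B3LYP-D3(BJ)/def2-SVP in the gas phase. Its balance between the two sides is a 9.8 kcal/mol reaction energy in electronic energy between the separate, relaxed molecules of the two sides at M06-2X/def2-TZVP//B3LYP-D3(BJ)/def2-SVP in the gas phase. With B3LYP-D3(BJ)/def2-SVP as the reference, M06-2X/def2-TZVP//B3LYP-D3(BJ)/def2-SVP gives a barrier, counted from the reactant at its lowest located minimum, that is 10.2 kcal/mol higher, in electronic energy in the gas phase.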